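`Br[c:10]1[n:9][n:2][cH:4][n:11][n:1]1.C[C:3]#[CH:8]>>C[C:3]1=[CH:8][C@:10]2(Br)[N:9]=[N:2][C@H:4]1[N:11]=[N:1]2`

`OC[c:10]1[n:9][n:2][cH:4][n:11][n:1]1.C[C:3]#[CH:8]>>C[C:3]1=[CH:8][C@:10]2(CO)[N:9]=[N:2][C@H:4]1[N:11]=[N:1]2`

Each of the two reactions drawn here, read from left to right, is a Diels-Alder reaction of an azine with an alkyne.

The bromo member and the hydroxymethyl member share one alkyne, propyne, `[CH:8]#[C:3]C`, whose terminal carbon C8 bears hydrogen and whose internal carbon C3 bears the methyl group. The azine in each is a tetrazine: a six-membered ring that runs C10, N9, N2, C4, N11, N1, with two nitrogen atoms between the two ring carbons on either side. C4 bears hydrogen in both members. In both reactions two bonds form, C10-C8 and C4-C3, and no bond breaks as drawn. The alkyne thus bridges the ring across C10 and C4. C8-C3 goes from a triple to a double bond. In the ring, C10-N1, C10-N9, N2-C4 and N11-C4 drop to single bonds, while N9-N2 and N1-N11 rise to double bonds. The one group that is changed sits on C10, an atom that gains a bond: a bromine atom in the bromo member, a hydroxymethyl group in the hydroxymethyl member. The products, `C[C:3]1=[CH:8][C@:10]2(Br)[N:9]=[N:2][C@H:4]1[N:11]=[N:1]2` and `C[C:3]1=[CH:8][C@:10]2(CO)[N:9]=[N:2][C@H:4]1[N:11]=[N:1]2`, are bicyclic adducts that keep all four nitrogen atoms. In each, C10 and C4 are bridgeheads joined by three two-atom bridges: N9-N2, N1-N11 and C8-C3.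

For either member a barrier is the height above the separated molecules; no lower barrier is named where the two lie within 1.0 kcal/mol; the kind of energy and the level stay the same throughout: electronic energy, at B3LYP-D3(BJ)/def2-SVP; each structure is the one optimised in the gas phase, with the solvent model added by a single-point calculation.

In the gas phase, the bromo member has a barrier of 13.5 kcal/mol and the hydroxymethyl member one of 10.7 kcal/mol; the gap is 2.8 kcal/mol, and the lower barrier is the hydroxymethyl member's.

The barriers in a conductor-like polarizable continuum model of toluene are 13.8 kcal/mol for the bromo member and 11.4 kcal/mol for the hydroxymethyl member; between the two lies a gap of 2.4 kcal/mol, the hydroxymethyl member being the lower.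

Between the gas phase and the conductor-like model of toluene the two barriers move by +0.3 kcal/mol (the bromo member) and +0.7 kcal/mol (the hydroxymethyl member); with its sign, as the hydroxymethyl member's barrier less the bromo member's, the gap reads -2.8 kcal/mol and then -2.4 kcal/mol: a move of 0.4 kcal/mol.

Taking the counted pairs of the class together, 50 pairs of 50 reactions, a barrier's move has a median size of 0.3 kcal/mol, a gap's move one of 0.3 kcal/mol, and eight of ten gaps move by no more than 0.6 kcal/mol; counted over the 22 pairs whose gap is called in the gas phase: the same order in the conductor-like model of toluene in 16, the other order in none, too close to call in 6; this pair is among those counted.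

As for a further pair of this class, the gap in the conductor-like model of toluene is usually found within 0.6 kcal/mol of the gap in the gas phase; the barriers themselves move no further in this class: 0.3 kcal/mol in the median against 0.3 kcal/mol; how true the continuum model is lies outside these numbers.

Here the gap moves by 0.4 kcal/mol, which is within the allowance of 0.6 kcal/mol; and the order stands: the lower barrier is the hydroxymethyl member's in the gas phase and in the conductor-like model of toluene.

How often such an estimate holds was counted on some computed cases of the class; for further cases it may hold less often.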